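`CC(C)O[C:6](=[O:8])[CH:3]=[C:4]=[O:7].CCC[CH:2]=[O:5]>>CCC[C@@H:2]1[O:8][C:6](OC(C)C)=[CH:3][C:4](=[O:7])[O:5]1`

`CC(C)O[C:6](=[O:8])[CH:3]=[C:4]=[O:7].C1COC([CH:2]=[O:5])O1>>CC(C)O[C:6]1=[CH:3][C:4](=[O:7])[O:5][C@@H:2](C2OCCO2)[O:8]1`

The two reactions shown share their class: either one, taken from left to right as drawn, is a [4+2] cycloaddition of an alpha-oxoketene with a carbonyl compound to a 1,3-dioxin-4-one.

The single change between the two reactions is the group on C2: a propyl group in the propyl member, a 1,3-dioxolan-2-yl group in the 1,3-dioxolan-2-yl member. On the left-hand side of each reaction stand two separate molecules. One serves both members: the isopropyl ester `CC(C)O[C:6](=[O:8])[CH:3]=[C:4]=[O:7]`, whose chain runs from the ester carbon C6, double-bonded to O8, through C3 to the ketene carbon C4, which carries O7. The other is an aldehyde with C2 double-bonded to O5: `CCC[CH:2]=[O:5]` in the propyl member and `[O:5]=[CH:2]C1OCCO1` in the 1,3-dioxolan-2-yl member. On the right-hand side stands one molecule, `CCC[C@H:2]1[O:5][C:4](=[O:7])[CH:3]=[C:6](OC(C)C)[O:8]1` and `CC(C)O[C:6]1=[CH:3][C:4](=[O:7])[O:5][C@@H:2](C2OCCO2)[O:8]1` respectively, and it contains a six-membered ring. The ring atoms, in order, are C2, O8, C6, C3, C4 and O5. The new bonds are O8-C2 and C4-O5. C2-O5 drops to a single bond, O8-C6 drops to a single bond, C3-C4 drops to a single bond, and C6-C3 rises to a double bond. No two atoms bonded on the left-hand side are unbonded on the right-hand side. In both members the changed group is bonded directly to C2, an atom whose bonds change: on the left-hand side this is the aldehyde carbon, on the right-hand side the ring carbon flanked by O5 and O8. In the propyl member the atom attached to C2 is the methylene end of a three-carbon chain; in the 1,3-dioxolan-2-yl member it is the carbon between the two oxygens of a five-membered ring.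

Only the level changes; the reaction energies stay electronic and in the gas phase; for both members the reaction energy is taken between the separate, relaxed molecules of the two sides, right-hand side less left-hand side; a difference of 1.0 kcal/mol or less is too close to call; above that, the lower reaction energy is the more negative or less positive one; structures are not part of the comparison: reactants and products are those optimised at B3LYP-D3(BJ)/def2-SVP for both levels. The propyl member has a reaction energy of -19.6 kcal/mol at B3LYP-D3(BJ)/def2-SVP, the 1,3-dioxolan-2-yl member one of -26.4 kcal/mol; the 1,3-dioxolan-2-yl member's reaction energy is the lower of the two, by 6.8 kcal/mol. Taken at ωB97M-V/def2-TZVP, the reaction energy is -18.1 kcal/mol in the propyl member's case and -22.8 kcal/mol in the 1,3-dioxolan-2-yl member's; the difference comes to 4.7 kcal/mol, and the lower value belongs to the 1,3-dioxolan-2-yl member. Subtracting the propyl member's reaction energy from the 1,3-dioxolan-2-yl member's gives the energy of a formal exchange: the 1,3-dioxolan-2-yl member's reaction forwards, the propyl member's backwards. Putting ωB97M-V/def2-TZVP in place of B3LYP-D3(BJ)/def2-SVP shifts the propyl member's reaction energy by +1.5 kcal/mol and the 1,3-dioxolan-2-yl member's by +3.6 kcal/mol; the difference was -6.8 kcal/mol and becomes -4.7 kcal/mol: a change of 2.1 kcal/mol. Within the class (824 counted pairs from 468 reactions), this change of level shifts a reaction energy by 1.3 kcal/mol and the difference within a pair by 0.6 kcal/mol, median sizes; in eight pairs out of ten the difference changes by at most 1.4 kcal/mol; for the 551 pairs that can be ranked at B3LYP-D3(BJ)/def2-SVP, the ranking at ωB97M-V/def2-TZVP is the same in 472, reversed in 1 and too close to call in 78; that count includes this pair. If a further pair from the class is to be judged, take the difference at ωB97M-V/def2-TZVP to be its value at B3LYP-D3(BJ)/def2-SVP: within 1.4 kcal/mol of that value eight times out of ten; the lower member stays the lower in 472 of 551 pairs that can be ranked; one reaction energy alone shifts by 1.3 kcal/mol in the median, at least double the 0.6 kcal/mol of a difference; the counts compare one setting with the other and give no verdict on either level. Held against that rule, this pair's difference changes by 2.1 kcal/mol, outside the rule's 1.4 kcal/mol; and the 1,3-dioxolan-2-yl member keeps the lower reaction energy from B3LYP-D3(BJ)/def2-SVP to ωB97M-V/def2-TZVP.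

How often such an estimate holds was counted on some computed cases of the class; for further cases it may hold less often.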